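The reaction as drawn, `CC(C)C[C:4]([C:1](C)=[O:8])=[C:10]=[O:3].CO[C:7]#[CH:6]>>CO[c:7]1[c:10](=[O:3])[c:4](CC(C)C)[c:1](C)[o:8][cH:6]1`, carries an isobutyl group and an acetyl group on C4 of the ketene, and a methoxy group on C7 of the alkyne, whose other end, C6, bears a hydrogen. As drawn, from left to right, this step is a [4+2] cycloaddition of an alpha-oxoketene with an alkyne to a 4H-pyran-4-one.

The ketene `C[C:1](=[O:8])[C:4](=[C:10]=[O:3])CC(C)C` has a cumulated chain: C4 is double-bonded to C10, and C10 is double-bonded to O3. C4 also holds C1, the carbonyl carbon of the acetyl group, which bears a methyl group and is double-bonded to O8. The atoms O8, C1, C4 and C10 thus form one unbroken chain, with O8 at one end and C10 at the other. The alkyne `[CH:6]#[C:7]OC` offers its triple bond between C6 and C7. Neither end of that bond bears a carbon substituent: C7 holds the oxygen of the methoxy group, and C6 holds its hydrogen.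

Two bonds form, each joining one end of the chain to one end of the alkyne: O8-C6 and C10-C7. Within the chain, C4-C10 drops to a single bond, C1-C4 rises to a double bond, and O8-C1 drops to a single bond. C6-C7 is left as a double bond. The product `CO[c:7]1[cH:6][o:8][c:1](C)[c:4](CC(C)C)[c:10]1=[O:3]` has a new six-membered ring of O8, C1, C4, C10, C7 and C6, in which O8 is the ring oxygen, C1 bears the methyl group, C4 the isobutyl group, C10 the carbonyl oxygen O3, C7 the methoxy group and C6 the hydrogen.

Geometries from B3LYP-D3(BJ)/def2-SVP; on them electronic energies in the gas phase, barriers from the separated molecules. Between B3LYP/def2-SVP and B3LYP-D3(BJ)/def2-SVP this step's barrier moves by -5.6 kcal/mol: from 26.4 kcal/mol to 20.8 kcal/mol. Its class, 127 steps computed alike, has a median of -6.0 kcal/mol for that change, with eight of ten from -6.9 kcal/mol to -5.2 kcal/mol: this step lies inside that span. A next step of this class computed alike: its barrier at B3LYP/def2-SVP plus the class's median, give or take 0.9 kcal/mol, is what to expect at B3LYP-D3(BJ)/def2-SVP: it held in eight of ten or more of these steps. For this step too the sum came within the allowance: 20.4 kcal/mol, 0.4 kcal/mol from its barrier at B3LYP-D3(BJ)/def2-SVP; with nothing added the two barriers lie 5.6 kcal/mol apart; this step is one of the 127 steps counted.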